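Take the reaction `C[N+:3]([CH-:5][C:8](C1CCCC1)=[CH2:9])=[CH2:6]>>C[N:3]1[CH:5]=[C:8](C2CCCC2)[CH2:9][CH2:6]1` and read off what sits at its reacting atoms. N3 carries a methyl group and a formal positive charge, C5 carries one hydrogen and a formal negative charge, and C8 carries a cyclopentyl group and no hydrogen. The step drawn here, read from left to right, is a 1,5-electrocyclisation of a C-vinyl azomethine ylide. Which atoms do you follow through the step? You follow a chain of five, and you can walk along it from one end of the reactant to the other. C6 is a methylene end, joined to N3 by a double bond. N3 is joined to C5 by a single bond, C5 is joined to C8 by a single bond, and C8 is joined to C9, the other methylene end, by a double bond. In the reactant, C6 and C9 share no bond. What has to change? Four bonds, and you can name each of them. The C6-C9 bond forms between the two ends of the chain. C5-C8 rises to a double bond. N3-C6 drops to a single bond, and C8-C9 drops to a single bond. Does any bond break? None does: the three bonds beside the new one keep their atoms and change in order alone. What is new in the product? You find a ring of five atoms, N3, C5, C8, C9 and C6, closed by the C6-C9 bond. N3 now bears three single bonds and no formal charge. The geometries come from B3LYP-D3(BJ)/def2-SVP; the barriers, electronic energies in the gas phase, count from the reactant at its lowest located minimum. 9.7 kcal/mol at B3LYP-D3(BJ)/def2-SVP, 9.1 kcal/mol at ωB97M-V/def2-TZVP: this step's barrier moves by -0.6 kcal/mol between the two. Its class, 93 steps computed alike, has a median of -1.6 kcal/mol for that change, with eight of ten from -1.9 kcal/mol to -0.6 kcal/mol: this step lies at the upper edge of that span. Add the class's median to a barrier at B3LYP-D3(BJ)/def2-SVP: in eight of ten or more of these steps the sum lay within 1.0 kcal/mol of the barrier at ωB97M-V/def2-TZVP; on a next step of the class allow for as much. For this step too the sum came within the allowance: 8.1 kcal/mol, 1.0 kcal/mol from its barrier at ωB97M-V/def2-TZVP; with nothing added the two barriers lie 0.6 kcal/mol apart; this step is one of the 93 steps counted.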